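`FC(F)(F)[C:6]([CH:8]=[CH2:9])=[CH2:4].COC(=O)[C:7](Br)=[CH2:3]`

The ring in which the bonds change holds six atoms: C4, C6, C8 and C9 from one molecule, C3 and C7 from the other. The step as drawn is `FC(F)(F)[C:6]([CH:8]=[CH2:9])=[CH2:4].COC(=O)[C:7](Br)=[CH2:3]>>COC(=O)[C@:7]1(Br)[CH2:9][CH:8]=[C:6](C(F)(F)F)[CH2:4][CH2:3]1`.

As drawn, from left to right, this step is a Diels-Alder reaction.

What do the structures demand of these six atoms? In `[CH2:9]=[CH:8][C:6](=[CH2:4])C(F)(F)F`, C6 bears the trifluoromethyl group and is double-bonded to the methylene end C4, while C8 is double-bonded to the methylene end C9. In `[CH2:3]=[C:7](Br)C(=O)OC`, C7 bears the bromine and the ester group and is double-bonded to the methylene end C3. Two new bonds close the ring: C9-C7 forms and C4-C3 forms. C8-C6 rises to a double bond. C9-C8 drops to a single bond, C6-C4 drops to a single bond, and C7-C3 drops to a single bond. In the product, `COC(=O)[C@:7]1(Br)[CH2:9][CH:8]=[C:6](C(F)(F)F)[CH2:4][CH2:3]1`, C6 still bears the trifluoromethyl group, C7 still bears the bromine and the ester group, and the carbons C3, C4, C6, C8, C9 and C7 form a six-membered ring. The transition state has the shape exo, with the ester carbonyl group s-cis to the reacting C7-C3 double bond.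

How high is that saddle point? The drawn structures give bonds and give no height, and a height has to be counted from somewhere and in some kind of energy. Unless something else is named, an energy here is an electronic energy at ωB97M-V/def2-TZVP on geometries from B3LYP-D3(BJ)/def2-SVP in the gas phase, and a barrier is counted from the separated molecules. The calculation puts this step at a barrier of 16.2 kcal/mol in electronic energy above the separated molecules at ωB97M-V/def2-TZVP//B3LYP-D3(BJ)/def2-SVP in the gas phase.

Does one saddle point carry one number? The structures can stay exactly as they are while the energy is evaluated anew. With the saddle point and the minima on both sides kept as optimised at B3LYP-D3(BJ)/def2-SVP, the barrier in electronic energy above the separated molecules in the gas phase comes to 8.8 kcal/mol at B3LYP-D3(BJ)/def2-SVP, 19.1 kcal/mol at B3LYP/6-31G(d), 12.5 kcal/mol at M06-2X/6-31G(d), 7.2 kcal/mol at PBE0-D3(BJ)/def2-SVP and 16.2 kcal/mol at ωB97M-V/def2-TZVP.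

How far does each of the remaining levels stand from the level that supplied the geometries? Take them one at a time, on the same saddle point. Set against B3LYP-D3(BJ)/def2-SVP, B3LYP/6-31G(d)//B3LYP-D3(BJ)/def2-SVP raises the barrier, counted from the separated molecules, by 10.3 kcal/mol, both in electronic energy in the gas phase. Second in line, set against B3LYP-D3(BJ)/def2-SVP, M06-2X/6-31G(d)//B3LYP-D3(BJ)/def2-SVP raises the barrier, counted from the separated molecules, by 3.7 kcal/mol, both in electronic energy in the gas phase. Third, set against B3LYP-D3(BJ)/def2-SVP, PBE0-D3(BJ)/def2-SVP//B3LYP-D3(BJ)/def2-SVP lowers the barrier, counted from the separated molecules, by 1.6 kcal/mol, both in electronic energy in the gas phase.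

Where does the step lead, once the ring has closed? The answer again comes in two versions, one for each end of the comparison of levels.

The step shows a reaction energy in electronic energy between the minima at the two ends of the path at B3LYP-D3(BJ)/def2-SVP in the gas phase that comes to -46.3 kcal/mol. It also shows a reaction energy in electronic energy between the minima at the two ends of the path at ωB97M-V/def2-TZVP//B3LYP-D3(BJ)/def2-SVP in the gas phase that comes to -48.3 kcal/mol.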